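`CC(C)(C)[N+:5](=[CH2:2])[O-:7].Br[C:8]#[CH:3]`

Two bonds have to be made: C2-C3 forms between the methylene carbon of `[CH2:2]=[N+:5]([O-:7])C(C)(C)C` and the hydrogen-bearing carbon of `[CH:3]#[C:8]Br`, and O7-C8 forms between the oxygen and the carbon that carries the bromine. In the drawing, C2-N5 drops to a single bond, and C3-C8 is a triple bond at the start and a double bond at the end. Nothing is cut outright. The labelled equation is `CC(C)(C)[N+:5](=[CH2:2])[O-:7].Br[C:8]#[CH:3]>>CC(C)(C)[N:5]1[CH2:2][CH:3]=[C:8](Br)[O:7]1`. The product `CC(C)(C)[N:5]1[CH2:2][CH:3]=[C:8](Br)[O:7]1` is a five-membered ring holding N5 and O7 side by side, with the tert-butyl group still on nitrogen and the bromine on the ring carbon next to oxygen.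

At the saddle point the reacting atoms form a ring of five atoms, C2, C3, C8, O7 and N5. That saddle point, and the minima on both sides of it, were optimised at B3LYP-D3(BJ)/def2-SVP in the gas phase; every other level below is a single point on those same structures.

As somebody who wants to use such a number, I have plain questions. How high is the barrier at the level that found the geometries? How much energy is set free on ring closure? And how far does each answer depend on the level that is named with it?

A word on bookkeeping: barriers are counted from the separated molecules; unless something else is named they are given in electronic energy, in the gas phase, at B3LYP-D3(BJ)/def2-SVP.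

For the geometry's own level the calculation finds a barrier in electronic energy above the separated molecules at B3LYP-D3(BJ)/def2-SVP in the gas phase that comes to 7.3 kcal/mol. The ring closure comes with a reaction energy in electronic energy between the separate, relaxed molecules of the two sides at B3LYP-D3(BJ)/def2-SVP in the gas phase that comes to -53.2 kcal/mol.

Now the same name without its correction term. The result is a barrier in electronic energy above the separated molecules at B3LYP/def2-SVP//B3LYP-D3(BJ)/def2-SVP in the gas phase that comes to 14.2 kcal/mol. Set against the starting level, in electronic energy in the gas phase, the change from B3LYP-D3(BJ)/def2-SVP to B3LYP/def2-SVP//B3LYP-D3(BJ)/def2-SVP raises the barrier, counted from the separated molecules, by 6.9 kcal/mol. The reaction energy here is a reaction energy in electronic energy between the separate, relaxed molecules of the two sides at B3LYP/def2-SVP//B3LYP-D3(BJ)/def2-SVP in the gas phase that comes to -46.9 kcal/mol.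

Next, the correction term is kept and the other basis set is taken. This yields a barrier in electronic energy above the separated molecules at B3LYP-D3(BJ)/def2-TZVP//B3LYP-D3(BJ)/def2-SVP in the gas phase that comes to 10.9 kcal/mol. As for the difference, in electronic energy in the gas phase, the change from B3LYP-D3(BJ)/def2-SVP to B3LYP-D3(BJ)/def2-TZVP//B3LYP-D3(BJ)/def2-SVP raises the barrier, counted from the separated molecules, by 3.6 kcal/mol. For the ring closure I read a reaction energy in electronic energy between the separate, relaxed molecules of the two sides at B3LYP-D3(BJ)/def2-TZVP//B3LYP-D3(BJ)/def2-SVP in the gas phase that comes to -47.4 kcal/mol.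

Two levels with other names remain. One of them has a barrier in electronic energy above the separated molecules at M06-2X/6-31G(d)//B3LYP-D3(BJ)/def2-SVP in the gas phase that comes to 8.7 kcal/mol. Against the geometry's own level, in electronic energy in the gas phase, the change from B3LYP-D3(BJ)/def2-SVP to M06-2X/6-31G(d)//B3LYP-D3(BJ)/def2-SVP raises the barrier, counted from the separated molecules, by 1.3 kcal/mol. Its value for the ring closure is a reaction energy in electronic energy between the separate, relaxed molecules of the two sides at M06-2X/6-31G(d)//B3LYP-D3(BJ)/def2-SVP in the gas phase that comes to -60.0 kcal/mol.

The remaining level shows a barrier in electronic energy above the separated molecules at ωB97X-D/def2-TZVP//B3LYP-D3(BJ)/def2-SVP in the gas phase that comes to 13.7 kcal/mol. Here, in electronic energy in the gas phase, the change from B3LYP-D3(BJ)/def2-SVP to ωB97X-D/def2-TZVP//B3LYP-D3(BJ)/def2-SVP raises the barrier, counted from the separated molecules, by 6.4 kcal/mol. The ring closure is then a reaction energy in electronic energy between the separate, relaxed molecules of the two sides at ωB97X-D/def2-TZVP//B3LYP-D3(BJ)/def2-SVP in the gas phase that comes to -52.4 kcal/mol.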